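A: Start with `C/[CH:1]=[C:8](\C)O[C:2](=O)[NH:3]N`. C1 carries a methyl group and a hydrogen and is double-bonded to C8. C8 carries a methyl group of its own and the oxygen that leads on to C2. C2 is a carbonyl carbon, bonded to that oxygen and to N3, and N3 bears a hydrogen and an amino group.

B: And the product?

A: It is `C[CH:1]([C:8]1(C)O[C:2]1=O)[NH:3]N`. C2, C8 and the bridging oxygen make a three-membered ring there. N3 has left the carbonyl carbon and sits on C1 with its amino group.

B: Name the bond changes.

A: C2-C8 forms and N3-C1 forms. N3-C2 breaks. C8-C1 drops to a single bond. The reacting atoms C1, C8, C2 and N3 make a ring of four atoms at the transition state.

B: What would one say from the drawings alone?

A: The forecaster reasoned that the carbonyl carbon would be pulled toward the enol carbon as the opening motion. It expected positive charge to gather on C1 as the ring closed, and it expected the departing nitrogen to swing over only then. C2-C8 should therefore change before N3-C1, and the forecaster pictured the path as running in two stages through its one transition state.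

B: And the position of that transition state?

A: The forecaster thought the step should be strongly uphill, so it expected a late transition state with the small ring largely closed. It also expected the barrier to be very high for a single step.

B: Then walk the path. Conventions, please.

A: For the energies, the level is B3LYP-D3(BJ)/def2-SVP in the gas phase and the energies are given in electronic energy, unless something else is named; a barrier is counted from the minimum at the reactant end of the path. For the bonding, charges are IAO charges and bond orders are Wiberg bond orders in the IAO basis.

B: Where do the four atoms stand at the start of the stretch?

A: Look at the two gaps that must close and at the bond from nitrogen to the carbonyl carbon: at 1% of the stretch of the path in which the bonds change the electronic energy at B3LYP-D3(BJ)/def2-SVP in the gas phase is 39.8 kcal/mol above the minimum at the reactant end of the path, with C2-C8 at 2.17 Å (bond order 0.03), N3-C1 at 2.62 Å (0.01), N3-C2 at 1.41 Å (1.04).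

B: How high is the top?

A: The saddle point gives a barrier in electronic energy above the minimum at the reactant end of the path at B3LYP-D3(BJ)/def2-SVP in the gas phase that comes to 76.8 kcal/mol. A second functional on the same geometry yields a barrier in electronic energy above the minimum at the reactant end of the path at ωB97M-V/def2-TZVP//B3LYP-D3(BJ)/def2-SVP in the gas phase that comes to 76.4 kcal/mol.

B: So the height?

A: The blind forecast of 52.0 kcal/mol for the barrier in electronic energy above the minimum at the reactant end of the path at B3LYP-D3(BJ)/def2-SVP in the gas phase lies 24.8 kcal/mol under the calculated value.

B: Where along the stretch does that top fall?

A: In the computed path the transition state comes at 39% of the stretch of the path in which the bonds change. As to its character, the blind forecast that the transition state would be late does not hold: judged by how far the bond changes have come, the transition state is central.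

B: Now the sequence. Which bonds can be placed relative to one another?

A: For the ring closure and the cleavage, along the path N3-C2 lags behind C2-C8.

B: And the two forming bonds?

A: On that pair: the blind forecast that C2-C8 would change before N3-C1 along the path stays open: the calculation does not settle it.

B: Is there a second phase?

A: Regarding the shape of the path, the forecast that the path would run in two stages does not hold: the path runs in one stage.

B: Finish at the product end. What is there to look at?

A: The same three contacts, now with the nitrogen on its new carbon: at 100% of the stretch of the path in which the bonds change the electronic energy at B3LYP-D3(BJ)/def2-SVP in the gas phase is 45.1 kcal/mol above the minimum at the reactant end of the path, with C2-C8 at 1.47 Å (bond order 0.90), N3-C1 at 1.48 Å (0.98), N3-C2 at 2.22 Å (0.13).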